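Two small molecules react: `[H]/N=[CH:2]\[O:3]N.N[CH:1]=O>>N=[CH2:2].N[O:3][C:1](N)=O`. One is an amide whose carbonyl carbon carries a hydrogen and an amino group; the other is an imine whose carbon carries a hydrogen and an oxygen bound to an amino group. C2-H1 forms and O3-C1 forms, while C1-H1 breaks and C2-O3 breaks. The four reacting atoms make a ring of four at the transition state.

To name the two molecules, partner A is `N[CH:1]=O`, which bears C1 and H1, and partner B is `[H]/N=[CH:2]\[O:3]N`, which bears C2 and O3. In the calculation each end of the path is one complex in which the molecules lie side by side.

Reactant end of the path, transition state, product end: in that order, the named atoms' IAO charges, at B3LYP-D3(BJ)/def2-SVP, in e: H1 0.11, 0.06, 0.10; C1 0.32, 0.46, 0.58; O3 -0.27, -0.38, -0.28; C2 0.22, 0.11, -0.10.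

C2 is the imine carbon and O3 is the oxygen bonded to it, which also holds the amino group; on the way to the transition state C2 and O3 have become more negative by 0.11 e and 0.11 e: the two largest such shifts among the named atoms.

C1 is the carbonyl carbon of the amide, placed between its oxygen, its amino group and H1; among the named atoms C1 has become more positive by 0.14 e on the way to the transition state, more than any other.

The Wiberg bond orders (IAO basis, at B3LYP-D3(BJ)/def2-SVP) of the bonds that change, again at the reactant end of the path, the transition state and the product end: C2-H1 0.00, 0.41, 0.93; O3-C1 0.00, 0.47, 1.03; C1-H1 0.88, 0.46, 0.00; C2-O3 1.07, 0.34, 0.00.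

C2-O3 is the single bond that ties the imine carbon to the oxygen, and C2-H1 joins that same carbon to the hydrogen coming from the amide; at the transition state C2-O3, which breaks, has gone through 68% of its change in bond order, the most among the bonds that form or break, and C2-H1, which forms, through 44%, the least.

Each molecule has to change the arrangement around its two reacting atoms to close the ring of four, and to reach its shape at the transition state partner B needs 51.0 kcal/mol of electronic energy and partner A 25.4 kcal/mol at B3LYP-D3(BJ)/def2-SVP in the gas phase: the larger part of the distortion is partner B's. Between the carbonyl fragment and the imine fragment the calculation finds an electronic interaction energy of -6.6 kcal/mol between the two distorted partners at the transition state at B3LYP-D3(BJ)/def2-SVP in the gas phase.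

Reactant end of the path, transition state, product end: in that order, the sum of the Wiberg orders of the changing bonds that end at one atom: C2 (C2-H1 and C2-O3): 1.07, 0.75, 0.93, the transition state's the lowest of the three; O3 (O3-C1 and C2-O3): 1.07, 0.81, 1.03, the transition state's the lowest of the three; C1 (O3-C1 and C1-H1): 0.88, 0.93, 1.03, the transition state's neither the lowest nor the highest of the three by as much as 0.10.

For the exchange of the hydrogen and the oxygen between the two carbons, the computed path shows a barrier in electronic energy above the separated molecules at ωB97M-V/def2-TZVP//B3LYP-D3(BJ)/def2-SVP in the gas phase that comes to 79.4 kcal/mol.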